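Notes on one step, so I can reread them cold. The forecaster had the structures, the bonds that change, the level, the medium and the question in front of it. It had no number from the calculation: no energy, no length, no bond order. Here is what it looked at: `COC(=O)C[NH2+:6][BH3-:7].C[N:4]=[CH2:2]>>COC(=O)C[NH:6][BH2:7].C[NH:4][CH3:2]`. The step drawn here, read from left to right, is a transfer of two hydrogens from an amine borane to an imine. Partner A is `[BH3-:7][NH2+:6]CC(=O)OC`, which bears H7, N6, B7 and H6, and partner B is `[CH2:2]=[N:4]C`, which bears C2 and N4.

Reading the drawing from left to right: N6 carries H6, a second hydrogen, B7 and a methylene group that bears the ester group. B7 carries H7 and two further hydrogens. N6 is drawn with a positive formal charge and B7 with a negative one. In partner B, C2 is doubly bonded to N4, and N4 carries a methyl group. H6-N6 and B7-H7 break, while H6-N4 and H7-C2 form, and C2-N4 drops to a single bond. N6 and B7 are bonded to each other, so the two hydrogens leave from neighbouring atoms. C2 and N4 are neighbours too, so the two hydrogens arrive on neighbouring atoms. On the right, both products are drawn without formal charges.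

The forecaster pictured a cyclic transition state that would carry both hydrogens across at once. It reasoned that the boron-bound hydrogen would move as a hydride and would reach the unsubstituted imine carbon readily, and that the proton would trail. It expected the proton to be still largely bound to N6 at the saddle point. It expected H6-N6 to be only slightly stretched there and H6-N4 to be still long. The forecaster concluded that the transition state would be early. The forecaster argued that the barrier would combine the electronic cost of the cyclic transfer with the lost translational and rotational freedom of two molecules that come together. The forecaster inferred a figure for the barrier from those two costs.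

Now the calculation. How many stages does the path have? The path runs in one stage.

The proton comes next, at N6. The path opens with H6-N6 measuring 1.05 Å at the reactant end of the path and reaches H6-N6 measuring 1.24 Å at the transition state. The forecast of 1.12 Å for H6-N6 was 0.12 Å too short.

At the receiving nitrogen the path closes with H6-N4 measuring 1.02 Å at the product end of the path, and the optimised saddle point has H6-N4 measuring 1.33 Å at the transition state. The forecast of 1.55 Å for H6-N4 was 0.22 Å too long.

H7 is the other traveller. Around B7 the calculation starts from B7-H7 measuring 1.23 Å at the reactant end of the path and arrives at B7-H7 measuring 1.35 Å at the transition state. On the carbon side the computed structure has H7-C2 measuring 1.55 Å, with H7-C2 measuring 1.11 Å at the product end of the path to come.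

Next, a different yardstick for the same four bonds. By bond order is meant the Wiberg bond order in the IAO basis, by charge the IAO charge, at B3LYP-D3(BJ)/def2-SVP. How far has each bond come by the saddle point? At the breaking end, the bond order of H6-N6 at the transition state, 0.49, is smaller than that of B7-H7, 0.62. At the forming end, the bond order of H6-N4 at the transition state, 0.41, is larger than that of H7-C2, 0.32. The heavy-atom framework shows C2-N4 with a bond order of 1.51 at the transition state and B7-N6 with a bond order of 0.92. In terms of progress for H6, H6-N6 has made 36% of its change in bond order and H6-N4 has made 37% of its change in bond order. For H7, B7-H7 has made 37% of its change in bond order and H7-C2 has made 34% of its change in bond order. On average the four forming and breaking bonds stand at 36% of their change in bond order, and H6-N4, H7-C2, H6-N6 and B7-H7 are about equally far along at the transition state. Along the path H6-N4 and H7-C2 change together. Where on the path does the saddle point sit? The blind forecast that the transition state would be early holds: the saddle point is early.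

What happens to the charge at that point? Partner A has given up 0.06 e of charge at the transition state, and partner B has taken up 0.06 e of charge at the transition state. Orbitals next, as the two possible pairings. The gap from the HOMO of partner B to the LUMO of partner A at B3LYP-D3(BJ)/def2-SVP, 6.2 eV, is smaller than the gap from the HOMO of partner A to the LUMO of partner B at B3LYP-D3(BJ)/def2-SVP, 7.1 eV.

Now to energies. Energies are given in free energy (low modes after Grimme, 1 atm) at ωB97M-V/def2-TZVP//B3LYP-D3(BJ)/def2-SVP in the gas phase and a barrier is counted from the separated molecules, unless something else is named. Bending the partners into their saddle-point shapes costs something on each side: the electronic distortion energy of partner B at B3LYP-D3(BJ)/def2-SVP in the gas phase, 8.5 kcal/mol, is smaller than that of partner A, 27.4 kcal/mol. Against that stands an electronic interaction energy of -30.8 kcal/mol between the two distorted partners at the transition state at B3LYP-D3(BJ)/def2-SVP in the gas phase. For the whole step the calculation has a reaction energy that comes to -26.8 kcal/mol between the separate, relaxed molecules of the two sides, in free energy (low modes after Grimme, 1 atm) at ωB97M-V/def2-TZVP//B3LYP-D3(BJ)/def2-SVP in the gas phase.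

The plain electronic account of the climb gives a barrier that comes to 5.2 kcal/mol above the separated molecules, in electronic energy at B3LYP-D3(BJ)/def2-SVP in the gas phase. The surroundings are the next thing I check. The barrier, counted from the separated molecules, rises by 7.9 kcal/mol on the way from the gas phase into the SMD (solvation model based on density) continuum model of acetonitrile, at B3LYP-D3(BJ)/def2-SVP, in electronic energy. For comparison, the barrier, counted from the separated molecules, rises by 3.6 kcal/mol on the way from the gas phase into the SMD (solvation model based on density) continuum model of toluene, at B3LYP-D3(BJ)/def2-SVP, in electronic energy.

Last comes the barrier across levels. With the saddle point and the minima on both sides kept as optimised at B3LYP-D3(BJ)/def2-SVP, the barrier in free energy (low modes after Grimme, 1 atm) above the separated molecules in the gas phase comes to 16.0 kcal/mol at B3LYP-D3(BJ)/def2-SVP, 20.7 kcal/mol at B3LYP-D3(BJ)/def2-TZVP, 21.2 kcal/mol at M06-2X/6-31G(d), 22.8 kcal/mol at ωB97X-D/def2-TZVP and 24.3 kcal/mol at ωB97M-V/def2-TZVP. The blind forecast of 27.0 kcal/mol for the barrier in free energy (low modes after Grimme, 1 atm) above the separated molecules at ωB97M-V/def2-TZVP//B3LYP-D3(BJ)/def2-SVP in the gas phase was 2.7 kcal/mol too high.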